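I start at the reactant end of the path, with two separate molecules and the reaction as drawn: `COC(=O)[N:3]=[N+:6]=[N-:8].CC[CH:4]=[C:1](C)C>>CC[C@H:4]1[N:3](C(=O)OC)[N:6]=[N:8][C:1]1(C)C`.

As drawn, from left to right, this step is a 1,3-dipolar cycloaddition of an azide to an alkene.

I take the azide first. It is `COC(=O)[N:3]=[N+:6]=[N-:8]`. N3 carries the methoxycarbonyl group and is double-bonded to N6. N6 carries the formal plus charge and is double-bonded to N8. N8 carries the formal minus charge. That gives me a chain of three nitrogens.

The alkene comes next: `CC[CH:4]=[C:1](C)C`. C4 and C1 share the double bond. C4 holds one hydrogen and an ethyl group. C1 holds two methyl groups and no hydrogen.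

Now the other side of the arrow: `CC[C@H:4]1[N:3](C(=O)OC)[N:6]=[N:8][C:1]1(C)C`. The product has a ring of five atoms. Going round it, I meet N3, N6, N8, C1 and C4. N3 still carries the methoxycarbonyl group. A double bond joins N6 and N8. C1 still holds its two methyl groups, and C4 its ethyl group. The formal charges are gone.

I commit to the bookkeeping. Two new bonds close the ring: N3-C4 forms, and N8-C1 forms. C4-C1 drops to a single bond, and N3-N6 drops to a single bond. I can read that much off the drawing.

What stays open is what the path does, so I need my terms. One thing I fix now is the setting, unless another is named: electronic energy, B3LYP-D3(BJ)/def2-SVP, the gas phase, with a barrier measured from the complex of the two partners. Also, the bond orders are of Wiberg's kind, in the IAO basis.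

The atoms to watch are N3 and C4, and N8 and C1. In the calculation, 2% of the way along the stretch of the path in which the bonds change, the electronic energy at B3LYP-D3(BJ)/def2-SVP in the gas phase lies 12.7 kcal/mol above the complex of the two partners; N3-C4 measures 2.55 Å (bond order 0.05), N8-C1 measures 2.61 Å (0.06).

Where does the transition state lie? The calculation finds that the transition state comes at 41% of the stretch of the path in which the bonds change.

How high does that saddle point stand? The computed climb is a barrier of 19.6 kcal/mol at B3LYP-D3(BJ)/def2-SVP in the gas phase, in electronic energy, above the complex of the two partners. Beside it stands a barrier of 24.3 kcal/mol at ωB97M-V/def2-TZVP//B3LYP-D3(BJ)/def2-SVP in the gas phase, in electronic energy, above the complex of the two partners.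

How far have the two forming bonds come at that saddle point? At the transition state the two forming bonds stand, on average, at 34% of their change in bond order; under 40% counts as early and over 60% as late, so it is early; the per cent of the stretch measures something else, the place on the way.

Back to N3 and C4, and to N8 and C1. On the computed path, 75% of the way along the stretch of the path in which the bonds change, the electronic energy at B3LYP-D3(BJ)/def2-SVP in the gas phase lies 8.1 kcal/mol above the complex of the two partners; N3-C4 measures 1.95 Å (bond order 0.63), N8-C1 measures 1.65 Å (0.81).

In the calculation, the path goes on beyond the point at 75% of that stretch: the energy there is still 31.4 kcal/mol above the minimum at the product end of the path. The calculation gives a -23.3 kcal/mol reaction energy at B3LYP-D3(BJ)/def2-SVP in the gas phase, in electronic energy, between the minima at the two ends of the path.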